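On the drawing `C[C@H](c1cc(c(-c2ccc(C(F)(F)F)cc2)cc1)F)c1n[c:7]([O-:3])on1.[Br:2][CH2:8]C=C>>[CH2:8]([O:3][c:7]1nc([C@H](C)c2ccc(c(F)c2)-c2ccc(cc2)C(F)(F)F)no1)C=C.[Br-:2]` the reacting atoms are easy to find. O3 carries the negative charge and sits on C7, a carbon of a five-membered ring, where C7 also bonds to the ring oxygen and a ring nitrogen. The ring's other carbon bears a carbon with a methyl group and a benzene ring, and that benzene ring carries a fluorine and a second benzene ring with a trifluoromethyl group. In the allyl bromide, C8 is a methylene carbon that bears Br2 and sits next to the vinyl group. One bond forms, O3-C8, and one breaks, C8-Br2. In the products, O3 is bonded to both C7 and C8, and bromide stands alone as an anion.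

The step is a substitution of halide by an aryloxide.

From the structures alone the forecaster reasoned that O3 would be a weak nucleophile with its charge spread over the oxygen, a ring nitrogen and the ring. It reasoned that bromide would be a good leaving group and that the vinyl group would help the carbon at the transition state. The forecaster judged that the barrier would sit above that of a strong oxyanion. It reasoned that a stabilised nucleophile and a small driving force should give a somewhat late transition state. The forecaster expected a stretched carbon-bromine bond and a long forming bond between O3 and C8.

Now the calculation. In the allyl bromide it has a C8-Br2 distance of 1.98 Å in the path's first minimum. The computed saddle point has lengths of 1.98 Å for O3-C8 and 2.56 Å for C8-Br2 at the saddle point. The forecast of 2.02 Å for O3-C8 lay 0.04 Å too long. The guess of 2.43 Å for C8-Br2 was 0.13 Å too short. The product has an O3-C8 separation of 1.47 Å at the product end of the path. The angle across the reacting carbon comes to O3-C8-Br2 at 166° at the saddle point.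

How far have the two bonds changed? GFN2-xTB yielded both the charges and the Wiberg bond orders. The computed values are a bond order of 0.33 for O3-C8 in the transition structure and a bond order of 0.43 for C8-Br2. Which partner gives electrons to the other? The substrate has given up charge at the saddle point, and the allyl bromide has taken up charge at the transition state.

How high is the climb? The origin of the energies and structures is a neural network potential named OrbMol v2. Numbers mean gas-phase free energy (1 atm, 298 K, Grimme's treatment of low modes), measured from the partners' complex, unless noted. For this step the calculation gives a barrier that comes to 18.5 kcal/mol. The blind guess of 14.0 kcal/mol for the barrier proved 4.5 kcal/mol too low. A single initial conformer underlies the barrier. The potential mimics ωB97M-V with def2-TZVPD.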